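The step is drawn as `Fc1cc(F)cc([C:6]#[N+:3][S-:1])c1.CS[CH:9]=[CH2:4]>>CS[C@@H:9]1[C:6](c2cc(F)cc(F)c2)=[N:3][S:1][CH2:4]1`. On the left, C6 carries a difluorophenyl group, its two fluorines meta to C6, and C6 is joined by a triple bond to N3, which bears the formal positive charge. S1, at the end of that chain, bears the formal negative charge. In the partner, C9 carries the sulfur of a methylthio group, while C4 is a plain methylene end. Two bonds form: C6-C9 and S1-C4. C9-C4 drops to a single bond, and C6-N3, drawn triple on the left, is drawn double in the product. The product has a ring of five atoms, S1, N3, C6, C9 and C4, with the aryl group on C6, the methylthio group on C9 and no formal charges.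

The step drawn here, read from left to right, is a 1,3-dipolar cycloaddition of a nitrile sulfide to an alkene.

The saddle point and the minima on both sides were optimised at B3LYP-D3(BJ)/def2-SVP, and every other level named below is a single point on those structures. This case therefore covers one saddle point, and no saddle point was located at any of the other levels. Two questions are open. How high does the saddle point stand at the level of its own geometry? And what does each single point return for the same structures?

Energies now enter, and barriers are counted from the separated molecules; unless something else is named they are given in electronic energy, in the gas phase, at B3LYP-D3(BJ)/def2-SVP. The calculation gives a barrier of 5.4 kcal/mol in electronic energy above the separated molecules at B3LYP-D3(BJ)/def2-SVP in the gas phase. One single point on the saddle point brings a barrier of 9.8 kcal/mol in electronic energy above the separated molecules at M06-2X/6-31G(d)//B3LYP-D3(BJ)/def2-SVP in the gas phase. A second returns a barrier of 10.3 kcal/mol in electronic energy above the separated molecules at M06-2X/6-311+G(d,p)//B3LYP-D3(BJ)/def2-SVP in the gas phase. The third comes out as a barrier of 8.2 kcal/mol in electronic energy above the separated molecules at PBE0-D3(BJ)/def2-TZVP//B3LYP-D3(BJ)/def2-SVP in the gas phase. The fourth yields a barrier of 13.2 kcal/mol in electronic energy above the separated molecules at ωB97X-D/def2-TZVP//B3LYP-D3(BJ)/def2-SVP in the gas phase.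

The two ends of the step can be treated in the same way. For the optimised minima, the calculation arrives at a reaction energy of -45.7 kcal/mol in electronic energy between the separate, relaxed molecules of the two sides at B3LYP-D3(BJ)/def2-SVP in the gas phase. The single points on those structures give a reaction energy of -50.6 kcal/mol in electronic energy between the separate, relaxed molecules of the two sides at M06-2X/6-31G(d)//B3LYP-D3(BJ)/def2-SVP in the gas phase and a reaction energy of -49.0 kcal/mol in electronic energy between the separate, relaxed molecules of the two sides at M06-2X/6-311+G(d,p)//B3LYP-D3(BJ)/def2-SVP in the gas phase. The remaining two give a reaction energy of -51.7 kcal/mol in electronic energy between the separate, relaxed molecules of the two sides at PBE0-D3(BJ)/def2-TZVP//B3LYP-D3(BJ)/def2-SVP in the gas phase and a reaction energy of -48.2 kcal/mol in electronic energy between the separate, relaxed molecules of the two sides at ωB97X-D/def2-TZVP//B3LYP-D3(BJ)/def2-SVP in the gas phase.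

How large is each difference at the saddle point, taken against the level of its geometry? For the first single point, in electronic energy in the gas phase, the change from B3LYP-D3(BJ)/def2-SVP to M06-2X/6-31G(d)//B3LYP-D3(BJ)/def2-SVP raises the barrier, counted from the separated molecules, by 4.4 kcal/mol. For the second, in electronic energy in the gas phase, the change from B3LYP-D3(BJ)/def2-SVP to M06-2X/6-311+G(d,p)//B3LYP-D3(BJ)/def2-SVP raises the barrier, counted from the separated molecules, by 4.9 kcal/mol. With the third, in electronic energy in the gas phase, the change from B3LYP-D3(BJ)/def2-SVP to PBE0-D3(BJ)/def2-TZVP//B3LYP-D3(BJ)/def2-SVP raises the barrier, counted from the separated molecules, by 2.7 kcal/mol. And with the fourth, in electronic energy in the gas phase, the change from B3LYP-D3(BJ)/def2-SVP to ωB97X-D/def2-TZVP//B3LYP-D3(BJ)/def2-SVP raises the barrier, counted from the separated molecules, by 7.8 kcal/mol.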